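`C[C@@H](c1cccc(C#N)c1)[CH:1]=[O+:7][BH3-:3]`

A: Start with the structures. C1 carries one hydrogen and a double bond to O7, and O7 carries B3, drawn with a formal minus charge against the formal plus on O7. B3 holds three hydrogens, H3 among them. The carbon next to C1 bears a methyl group and a phenyl ring with a cyano group in the meta position.

B: Write the step out.

A: Here it is: `C[C@@H](c1cccc(C#N)c1)[CH:1]=[O+:7][BH3-:3]>>C[C@@H](c1cccc(C#N)c1)[CH2:1][O:7][BH2:3]`. H3-C1 forms and B3-H3 breaks.

B: As drawn, from left to right, this step is a hydride shift from boron to carbon in the Lewis adduct of a borane and a carbonyl compound.

B: What did the forecaster make of these groups?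

A: The forecaster reasoned that boron on O7 would make C1 strongly electrophilic and give the hydride a willing acceptor. It expected the cyano group to add slightly to that through the ring. It thought the branched carbon next to C1 would push the barrier up slightly. For the energy of the whole step, the forecaster reasoned that a strong H3-C1 bond and a strong boron-oxygen bond would outweigh the loss of a weak B3-H3 bond and the carbon-oxygen pi bond. The relief of charge separation should help as well, and the step should run downhill.

B: So how high is the climb?

A: What follows is electronic energy at ωB97M-V/def2-TZVP on geometries from B3LYP-D3(BJ)/def2-SVP in the gas phase, with each barrier counted from the reactant at its lowest located minimum, wherever nothing else is named. The step faces a 14.6 kcal/mol barrier in electronic energy above the reactant at its lowest located minimum at ωB97M-V/def2-TZVP//B3LYP-D3(BJ)/def2-SVP in the gas phase.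

B: The blind forecast of 14.0 kcal/mol for the barrier in electronic energy above the reactant at its lowest located minimum at ωB97M-V/def2-TZVP//B3LYP-D3(BJ)/def2-SVP in the gas phase turned out 0.6 kcal/mol too low, which counts as a hit. Now add the thermal terms, one at a time.

A: Next comes a 13.6 kcal/mol barrier in electronic energy with zero-point energy above the reactant at its lowest located minimum at ωB97M-V/def2-TZVP//B3LYP-D3(BJ)/def2-SVP in the gas phase. Then stands a 13.4 kcal/mol barrier in enthalpy above the reactant at its lowest located minimum at ωB97M-V/def2-TZVP//B3LYP-D3(BJ)/def2-SVP in the gas phase. Beyond that the calculation has a 13.4 kcal/mol barrier in free energy (harmonic, 1 atm) above the reactant at its lowest located minimum at ωB97M-V/def2-TZVP//B3LYP-D3(BJ)/def2-SVP in the gas phase.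

B: What does the treatment of low modes after Grimme do?

A: It gives each vibration an entropy between that of a harmonic oscillator and that of a free rotor, the softer the vibration the closer to the rotor, while zero-point energy and enthalpy stay harmonic. With it the step has a 13.7 kcal/mol barrier in free energy (low modes after Grimme, 1 atm) above the reactant at its lowest located minimum at ωB97M-V/def2-TZVP//B3LYP-D3(BJ)/def2-SVP in the gas phase.

B: And the standard state?

A: Switching it, we reach a 13.4 kcal/mol barrier in free energy (harmonic, 1 M) above the reactant at its lowest located minimum at ωB97M-V/def2-TZVP//B3LYP-D3(BJ)/def2-SVP in the gas phase. The other treatment of the low modes gives a 13.7 kcal/mol barrier in free energy (low modes after Grimme, 1 M) above the reactant at its lowest located minimum at ωB97M-V/def2-TZVP//B3LYP-D3(BJ)/def2-SVP in the gas phase.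

B: Is there another place to count from?

A: The end of the path itself is a starting point of its own, and from there the step shows a 13.7 kcal/mol barrier in electronic energy above the minimum at the reactant end of the path at ωB97M-V/def2-TZVP//B3LYP-D3(BJ)/def2-SVP in the gas phase.

B: Where does the step lead?

A: The step has a reaction energy of -39.9 kcal/mol in electronic energy between the minima at the two ends of the path at ωB97M-V/def2-TZVP//B3LYP-D3(BJ)/def2-SVP in the gas phase. The calculation also has a reaction energy of -40.0 kcal/mol in electronic energy between the reactant and the product, each at its lowest located minimum at ωB97M-V/def2-TZVP//B3LYP-D3(BJ)/def2-SVP in the gas phase. The geometry method alone yields a reaction energy of -39.3 kcal/mol in electronic energy between the minima at the two ends of the path at B3LYP-D3(BJ)/def2-SVP in the gas phase.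

B: The blind forecast of -32.0 kcal/mol for the reaction energy in electronic energy between the reactant and the product, each at its lowest located minimum at ωB97M-V/def2-TZVP//B3LYP-D3(BJ)/def2-SVP in the gas phase turned out 8.0 kcal/mol too high.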